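Student: Looking at `c1c(F)c(C)cc(S(NCC(N[C@H]2[C@@H](CC2)[N:8](C(C)C)CCC[CH2:4][Br:9])=O)(=O)=O)c1>>C1CC[CH2:4][N+:8]1([C@H]1[C@H](NC(=O)CNS(=O)(c2cc(c(F)cc2)C)=O)CC1)C(C)C.[Br-:9]`, which bonds change, and what is the barrier?

Tutor: Two bonds are involved: N8-C4 forms and C4-Br9 breaks. The drawing shows a displacement of bromide by an amine of the same chain, which closes a ring. Now look at the groups on the reacting atoms. N8 sits on the cyclobutane ring, and it also carries an isopropyl group and the chain whose terminal carbon, C4, bears Br9. The neighbouring ring carbon bears the amide nitrogen, and the sulfonyl group and the fluorinated arene lie beyond it. In the reactant, neither N8 nor C4 carries a formal charge. In the product, N8 carries a positive formal charge and Br9 stands apart as bromide. The product also holds a new ring of five atoms, one nitrogen and four carbons.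

That leaves two open questions about the saddle point. How long are the two bonds there, and how much bonding does each one have? For reference, the reactant has C4-Br9 of length 1.96 Å at the reactant end. The optimised saddle point has 2.05 Å for N8-C4 and 2.51 Å for C4-Br9 in the transition state. The Wiberg bond orders were taken from GFN2-xTB. The transition state shows a bond order of 0.33 for N8-C4 in the transition structure and a bond order of 0.54 for C4-Br9. In the product, the calculation places N8-C4 at 1.53 Å at the product end.

Now for your second question: how high is the barrier, and where does the step come out in energy? The geometries and energies were computed with a neural network potential named OrbMol v2. Here, the zero is the minimum at the start of the path, in gas-phase electronic energy, unless said otherwise. This step has a barrier that comes to 27.2 kcal/mol. For the overall step, the calculation returns a reaction energy of 3.2 kcal/mol from the first minimum to the last, with the products together as an ion pair. The path was traced from a single starting conformer. The potential stands in for ωB97M-V with def2-TZVPD. The reaction energy is uphill only because nothing solvates the ions in the gas phase: in a polar solvent such a ring closure runs downhill, to the ammonium salt.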